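`O=[S:8]1(=O)[CH2:2][C:6](F)=[CH:7][C@@H:9]1c1ccccc1>>O=[S:8]=O.F[C:6](=[CH2:2])/[CH:7]=[CH:9]/c1ccccc1`

`O=[S:8]1(=O)[CH2:2][C:6](C(F)F)=[CH:7][C@@H:9]1c1ccccc1>>O=[S:8]=O.FC(F)[C:6](=[CH2:2])/[CH:7]=[CH:9]/c1ccccc1`

Taken from left to right as drawn, the one reaction is a cheletropic loss of sulfur dioxide from a 3-sulfolene to a diene and so is the other.

The fluoro member and the difluoromethyl member share the same ring and the same bond changes. Left-hand side of each: one molecule, a five-membered ring built from S8, C2, C6, C7 and C9. S8 carries two oxygen atoms, C2 is a methylene carbon, C9 carries a phenyl group, and C6 and C7 share the ring's double bond. Right-hand side of each: two molecules, sulfur dioxide and an open-chain diene running C2, C6, C7, C9, with the phenyl group at its C9 end.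

Gone on the right: C2-S8 and C9-S8. With both of them gone, S8 and its two oxygen atoms stand apart as sulfur dioxide. Note that no pair of atoms is newly joined: every bond of the diene's chain already links the same atoms in the ring. C2-C6 rises to a double bond, C7-C9 rises to a double bond, and C6-C7 drops to a single bond.

The one change between the members is the group on C6: a fluorine atom in the fluoro member, a difluoromethyl group in the difluoromethyl member. On both sides it stands directly on C6, an atom whose bonds change, with C2 and C7 as the neighbours of that carbon. S8 and C9 lie two bonds from C6 on the left-hand side.

Lower means further towards the negative; at 1.0 kcal/mol or less apart, two reaction energies are too close to call; neither the kind of energy nor the medium changes: each number is an electronic reaction energy in the gas phase; either member's reaction energy is a difference between the separate, relaxed molecules of the two sides: right-hand side less left-hand side; structures are not part of the comparison: reactants and products are those optimised at B3LYP-D3(BJ)/def2-SVP for both levels.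

At B3LYP/def2-SVP the reaction energy of the fluoro member is -8.9 kcal/mol and that of the difluoromethyl member -4.0 kcal/mol: the fluoro member is lower in reaction energy by 4.9 kcal/mol.

At B3LYP-D3(BJ)/def2-SVP, 0.5 kcal/mol is computed as the reaction energy of the fluoro member, 5.0 kcal/mol as that of the difluoromethyl member; the difference comes to 4.5 kcal/mol, and the lower value belongs to the fluoro member.

The difluoromethyl member's reaction energy less the fluoro member's equals the energy of an exchange on paper, in which the difluoromethyl member's reaction runs forwards and the fluoro member's backwards.

The step from B3LYP/def2-SVP to B3LYP-D3(BJ)/def2-SVP changes the reaction energy of the fluoro member by +9.4 kcal/mol and that of the difluoromethyl member by +9.0 kcal/mol; the difference was +4.9 kcal/mol and becomes +4.5 kcal/mol: a change of 0.4 kcal/mol.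

The count for this class covers 397 pairs built from 293 reactions: 0.3 kcal/mol is the median size of a difference's change, 7.8 kcal/mol that of a reaction energy's shift; in eight pairs out of ten the change is 0.9 kcal/mol or less; a lower member is named at B3LYP/def2-SVP in 300 pairs; at B3LYP-D3(BJ)/def2-SVP that member stays lower in 284, gives way in none, and the call is too close in 16; this pair was itself counted.

Looking ahead to the next pair of this class, take the difference at B3LYP-D3(BJ)/def2-SVP to be its value at B3LYP/def2-SVP: within 0.9 kcal/mol of that value eight times out of ten; of the 300 ranked pairs the ranking survives in 284; for a single reaction energy the median shift is 7.8 kcal/mol, two times the difference's 0.3 kcal/mol or more; whether either level is right in itself, these counts do not say.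

This pair's own difference changes by 0.4 kcal/mol between the two settings, within the rule's 0.9 kcal/mol; the fluoro member stays the lower member, at B3LYP/def2-SVP and at B3LYP-D3(BJ)/def2-SVP.

How often such an estimate holds was counted on some computed cases of the class; for further cases it may hold less often.

B3LYP-D3(BJ)/def2-SVP puts the reaction energies too low: on the same geometries ωB97M-V/def2-TZVP gives +10.6 kcal/mol for the fluoro member and +14.4 kcal/mol for the difluoromethyl member.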